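`FC(F)(F)c1ccc([N:3]=[N+:8]=[N-:6])cc1.COC(=O)[CH:2]=[CH2:4]>>COC(=O)[C@@H:2]1[N:3](c2ccc(C(F)(F)F)cc2)[N:8]=[N:6][CH2:4]1`

Of the three nitrogen atoms of the azide group, is it the central one, drawn with the positive formal charge, whose charge changes most on the way to the transition state?

As drawn, an aryl azide with a trifluoromethyl group on its benzene ring meets methyl acrylate, an alkene that bears an ester group. N3-C2 forms and N6-C4 forms, and the azide and the alkene close to a ring of five atoms.

For the azide and the acrylate, at the reactant end of the path the two partners lie side by side in one complex.

In e, and in the order reactant end of the path, transition state, product end, the labelled atoms bear these IAO charges, at B3LYP-D3(BJ)/def2-SVP: N3 -0.25, -0.18, -0.06; N8 0.34, 0.18, -0.01; N6 -0.14, -0.12, -0.16; C2 -0.19, -0.16, -0.09; C4 -0.23, -0.25, -0.17.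

N8 is the central nitrogen of the azide, drawn with a positive formal charge between N3 on the aryl side and the terminal N6; among the labelled atoms N8 has become more negative by 0.16 e on the way to the transition state, more than any other.

Most of the shift in charge on the labelled atoms comes after the transition state.

Between the aryl azide and the acrylate as whole molecules, neither partner's net charge reaches 0.05 e at the transition state.

The Wiberg bond orders (IAO basis, at B3LYP-D3(BJ)/def2-SVP) of the bonds that change, again at the reactant end of the path, the transition state and the product end: N3-C2 0.00, 0.30, 0.96; N6-C4 0.01, 0.46, 1.00; N3-N8 1.48, 1.38, 1.13; C2-C4 1.92, 1.46, 0.97; N6-N8 2.34, 2.08, 1.83.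

A synchronicity of 1 would mean that the bonds that form or break (N3-C2 and N6-C4) have all gone through the same share of their change in bond order at the transition state; it is 0.81, and the bonds that only change their order are not counted in it.

Added up over the changing bonds that end at one atom, the Wiberg orders at the reactant end of the path, at the transition state and at the product end come to: N8 (N3-N8 and N6-N8): 3.82, 3.46, 2.96, at the transition state neither lowest nor highest by as much as 0.10.

For the ring closure of the azide group onto the alkene the calculation gives a 15.7 kcal/mol barrier in electronic energy above the separated molecules at ωB97M-V/def2-TZVP//B3LYP-D3(BJ)/def2-SVP in the gas phase.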